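`C[Si:9](C)(c1ccc(C#N)cc1)[CH2:8][C:1]#[N:7]`

Si9-N7 has to be made and Si9-C8 has to be broken in `C[Si:9](C)(c1ccc(C#N)cc1)[CH2:8][C:1]#[N:7]>>C[Si:9](C)(c1ccc(C#N)cc1)[N:7]=[C:1]=[CH2:8]`. What else has to change? Read the two sides of the arrow. On the left, C8 is a methylene carbon between Si9 and C1, and C1 carries N7 by a triple bond. On the right, Si9 is bonded to N7 and C1-N7 is drawn double. C8-C1 rises to a double bond. The two methyl groups and the benzene ring with its cyano group stay on Si9 and take no drawn part. Silicon leaves one end of the chain of C8, C1 and N7 and arrives at the other.

The step drawn here, read from left to right, is a 1,3 shift of silicon from carbon to nitrogen in alpha-silyl nitriles.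

A careful reader asks what any number attached to this step stands on. A barrier needs a saddle point and the minima on both sides, and those structures were optimised at B3LYP-D3(BJ)/def2-SVP. Each other level named here is a single point on those same structures.

Three things remain open. How high is the saddle point above the reactant? How much of that figure depends on the choice of level? What reaction energy does each level give? Before any figure is trusted, the convention has to be fixed: the setting, unless another is named: electronic energy, B3LYP-D3(BJ)/def2-SVP, the gas phase, with a barrier measured from the reactant at its lowest located minimum.

Start with the shifts. What does the dispersion term contribute? At B3LYP-D3(BJ)/def2-SVP, in electronic energy, the D3(BJ) dispersion term lowers the barrier, counted from the reactant at its lowest located minimum, by 1.2 kcal/mol. What happens when another functional takes over on the same basis set? With B3LYP-D3(BJ)/def2-SVP as the reference, PBE0-D3(BJ)/def2-SVP//B3LYP-D3(BJ)/def2-SVP gives a barrier, counted from the reactant at its lowest located minimum, that is 1.2 kcal/mol lower, in electronic energy in the gas phase. And with functional and basis set exchanged at once? With B3LYP-D3(BJ)/def2-SVP as the reference, M06-2X/6-31G(d)//B3LYP-D3(BJ)/def2-SVP moves the barrier, counted from the reactant at its lowest located minimum, by no more than 0.9 kcal/mol, in electronic energy in the gas phase: the two values count as about the same. And with that functional kept and the basis set exchanged? With B3LYP-D3(BJ)/def2-SVP as the reference, M06-2X/def2-TZVP//B3LYP-D3(BJ)/def2-SVP gives a barrier, counted from the reactant at its lowest located minimum, that is 3.4 kcal/mol lower, in electronic energy in the gas phase.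

A shift leaves the height itself open, and the heights come next, in the same sequence. The calculation gives a barrier that comes to 55.2 kcal/mol in electronic energy above the reactant at its lowest located minimum at B3LYP-D3(BJ)/def2-SVP in the gas phase. Switching off the dispersion term leaves a barrier that comes to 56.4 kcal/mol in electronic energy above the reactant at its lowest located minimum at B3LYP/def2-SVP//B3LYP-D3(BJ)/def2-SVP in the gas phase. The other functional on that basis set yields a barrier that comes to 54.0 kcal/mol in electronic energy above the reactant at its lowest located minimum at PBE0-D3(BJ)/def2-SVP//B3LYP-D3(BJ)/def2-SVP in the gas phase. Exchanging functional and basis set brings a barrier that comes to 54.3 kcal/mol in electronic energy above the reactant at its lowest located minimum at M06-2X/6-31G(d)//B3LYP-D3(BJ)/def2-SVP in the gas phase. Keeping that functional and exchanging the basis set leaves a barrier that comes to 51.8 kcal/mol in electronic energy above the reactant at its lowest located minimum at M06-2X/def2-TZVP//B3LYP-D3(BJ)/def2-SVP in the gas phase.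

There remains the other open question: the two ends of the path, with silicon on C8 and with silicon on N7. The reference assigns this pair a 7.5 kcal/mol reaction energy in electronic energy between the reactant and the product, each at its lowest located minimum at B3LYP-D3(BJ)/def2-SVP in the gas phase. With the dispersion term switched off there stands a 5.6 kcal/mol reaction energy in electronic energy between the reactant and the product, each at its lowest located minimum at B3LYP/def2-SVP//B3LYP-D3(BJ)/def2-SVP in the gas phase. The other functional on that basis set has an 8.3 kcal/mol reaction energy in electronic energy between the reactant and the product, each at its lowest located minimum at PBE0-D3(BJ)/def2-SVP//B3LYP-D3(BJ)/def2-SVP in the gas phase. Exchanging functional and basis set brings an 11.5 kcal/mol reaction energy in electronic energy between the reactant and the product, each at its lowest located minimum at M06-2X/6-31G(d)//B3LYP-D3(BJ)/def2-SVP in the gas phase. Keeping that functional and exchanging the basis set leaves a 7.7 kcal/mol reaction energy in electronic energy between the reactant and the product, each at its lowest located minimum at M06-2X/def2-TZVP//B3LYP-D3(BJ)/def2-SVP in the gas phase.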